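The forecaster could see the structures, the bonds that change, the level and the medium. It could see no number of the calculation. I start from the same drawing, and I take it one step at a time: `C[N:6]([C:4](C(F)F)=[O:9])[SiH:8](C)C>>C/[N:6]=[C:4](\C(F)F)[O:9][SiH:8](C)C`.

The step drawn here, read from left to right, is a 1,3-shift of a silyl group from nitrogen to oxygen.

I read the left side atom by atom. N6 carries a methyl group, the silyl group and C4. C4 carries O9 and a difluoromethyl group. Si8 carries one hydrogen and two methyl groups. On the right, Si8 is bonded to O9 and N6 has lost it. So Si8-O9 forms and Si8-N6 breaks. That settles the bonds at silicon. Now C4. N6-C4 rises to a double bond. C4-O9 drops to a single bond. C4 stays bonded to both N6 and O9. The methyl group on N6 and the difluoromethyl group on C4 stay where they are. No other bond changes.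

Now the forecaster's reasoning, as I retell it. The forecaster pictured one concerted move. It pictured silicon bound to N6 and O9 in a cyclic transition state. It reasoned that pentacoordinate silicon should be tolerable. It argued that the partial negative charge on O9 would make that oxygen a ready acceptor. The forecaster thought the difluoromethyl group would pull electron density from C4. It expected this to ease the passage of double-bond character from oxygen to nitrogen. It expected the small ring to cost energy. It expected the stretching of a strong silicon-nitrogen bond to cost energy too. The forecaster guessed a barrier from these gains and costs. It pictured a nearly symmetric geometry around silicon. It expected a central transition state from that geometry. It expected both partial bonds to be stretched. It expected Si8-N6 to be slightly longer than Si8-O9.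

I turn to the calculation now, one question at a time. How long are the two bonds to silicon? The breaking bond comes in with an Si8-N6 distance of 1.81 Å at the reactant end of the path. The saddle point has an Si8-N6 distance of 2.04 Å at the transition state. The forecast of 2.05 Å for Si8-N6 was 0.01 Å too long, which counts as a hit. I move to the oxygen side of silicon. There the optimised structure has an Si8-O9 distance of 2.01 Å. The forecast of 2.00 Å for Si8-O9 was 0.01 Å too short, which counts as a hit. The end of the path brings an Si8-O9 distance of 1.73 Å at the product end of the path.

How far have the bonds come at the saddle point? Bond orders are Wiberg bond orders in the IAO basis and charges are IAO charges, at B3LYP-D3(BJ)/def2-SVP. The two bonds to silicon stand at a bond order of 0.40 for Si8-O9 at the transition state and a bond order of 0.44 for Si8-N6. The two bonds at C4 show a bond order of 1.55 for N6-C4 and a bond order of 1.33 for C4-O9. I put these on a common scale. Si8-O9 has made 54% of its change in bond order, and Si8-N6 has made 43% of its change in bond order. The two forming and breaking bonds have made 49% of their change in bond order on average. The blind forecast that the transition state would be central holds: this is a central transition state. Along the path the bonds change in one stage.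

I check two atoms as well. Si8 has 1.05 e on Si8 at the reactant end of the path and then 1.08 e on Si8 at the transition state. N6 has -0.42 e on N6 at the reactant end of the path and then -0.34 e on N6 at the transition state.

The energies remain. Energies are given in electronic energy with zero-point energy at ωB97X-D/def2-TZVP//B3LYP-D3(BJ)/def2-SVP in the gas phase, unless something else is named, and a barrier is counted from the minimum at the reactant end of the path. The calculation puts a 3.3 kcal/mol reaction energy in electronic energy with zero-point energy between the minima at the two ends of the path at ωB97X-D/def2-TZVP//B3LYP-D3(BJ)/def2-SVP in the gas phase on the step as a whole. Does a surrounding continuum change the climb? Going from the gas phase to the SMD (solvation model based on density) continuum model of acetonitrile at B3LYP-D3(BJ)/def2-SVP, in electronic energy, moves the barrier, counted from the reactant at its lowest located minimum, by 0.6 kcal/mol, which counts as about the same. Going from the gas phase to the SMD (solvation model based on density) continuum model of toluene at B3LYP-D3(BJ)/def2-SVP, in electronic energy, moves the barrier, counted from the reactant at its lowest located minimum, by 0.6 kcal/mol, which counts as about the same.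

Now the height itself, across functionals and basis sets. Keeping the structures of the saddle point and of the minima on both sides as B3LYP-D3(BJ)/def2-SVP gave them, the barrier in electronic energy with zero-point energy above the minimum at the reactant end of the path in the gas phase is 17.6 kcal/mol at B3LYP-D3(BJ)/def2-SVP, 17.1 kcal/mol at B3LYP-D3(BJ)/def2-TZVP, 15.7 kcal/mol at ωB97M-V/def2-TZVP, 17.6 kcal/mol at ωB97X-D/def2-SVP and 16.9 kcal/mol at ωB97X-D/def2-TZVP. The blind forecast of 24.0 kcal/mol for the barrier in electronic energy with zero-point energy above the minimum at the reactant end of the path at ωB97X-D/def2-TZVP//B3LYP-D3(BJ)/def2-SVP in the gas phase was 7.1 kcal/mol too high.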